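`COc1ccccc1[C:2]([CH2:3][CH2:5][CH:1]=[CH2:7])=[CH2:9]`

The forecaster thought of a single chain of six carbons, from C9 through C2, C3, C5 and C1 to C7.

The step as drawn is `COc1ccccc1[C:2]([CH2:3][CH2:5][CH:1]=[CH2:7])=[CH2:9]>>COc1ccccc1[C:2](=[CH2:3])[CH2:9][CH2:7][CH:1]=[CH2:5]`.

Read off the two sides, C5-C3 breaks and C7-C9 forms. C3-C2 rises to a double bond and C2-C9 drops to a single bond. At the other end of the chain, C1-C5 rises to a double bond and C7-C1 drops to a single bond.

The step drawn here, read from left to right, is a Cope rearrangement.

The molecules on the two sides of this step are the same, though atoms have changed places: the step is degenerate.

What should the transition state look like? The forecaster reasoned that C3 and C9 hang on the same carbon, C2, and that the transition state must therefore be symmetric. It expected the breaking and forming bonds to be equal in length. The saddle point should then sit centrally between two identical ends.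

How long should those two partial bonds be? The forecaster pictured the two allyl halves eclipsed over one another in a boat. It reasoned that the ortho-methoxyphenyl group on C2 could delocalize the partial radical character building at that carbon. That character should give the transition state a diyl nature and pull the terminal pairs closer together. Both partial bonds were thought to tighten to one shared length.

How high should the barrier be? The aryl group was expected to bring the barrier down from that of the unsubstituted parent. The forecaster argued that the boat would pay a penalty against the chair, from eclipsing and from an antibonding interaction between the central carbons. It concluded that this penalty would stand on top of the chair barrier, and that the boat barrier would follow from the two effects combined.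

Now the bond that forms. The calculation has C7-C9 at 1.55 Å at the product end of the path. The optimised saddle point has C7-C9 at 2.16 Å at the transition state. The forecast of 2.10 Å for C7-C9 was 0.06 Å too short, which counts as a hit.

Next comes the bond that breaks, with C5-C3 at 1.54 Å at the reactant end of the path. The optimised saddle point has C5-C3 at 2.17 Å at the transition state. The forecast of 2.10 Å for C5-C3 was 0.07 Å too short, which counts as a hit.

Set side by side, C7-C9 at the transition state, 2.16 Å, and C5-C3, 2.17 Å, are about the same.

What does the step cost? For the energies that come now, unless something else is named, barriers are counted from the reactant at its lowest located minimum and given in free energy (low modes after Grimme, 1 atm), in the gas phase, at B3LYP-D3(BJ)/def2-TZVP//B3LYP-D3(BJ)/def2-SVP. The transition state computed for this step is a boat. Between the two ends the calculation places a 0.0 kcal/mol reaction energy at B3LYP-D3(BJ)/def2-TZVP//B3LYP-D3(BJ)/def2-SVP in the gas phase, in free energy (low modes after Grimme, 1 atm), between the reactant and the product, each at its lowest located minimum. The climb comes out as a 38.9 kcal/mol barrier at B3LYP-D3(BJ)/def2-TZVP//B3LYP-D3(BJ)/def2-SVP in the gas phase, in free energy (low modes after Grimme, 1 atm), above the reactant at its lowest located minimum. The blind forecast of 40.0 kcal/mol for the barrier in free energy (low modes after Grimme, 1 atm) above the reactant at its lowest located minimum at B3LYP-D3(BJ)/def2-TZVP//B3LYP-D3(BJ)/def2-SVP in the gas phase was 1.1 kcal/mol too high, which counts as a hit.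

Where on the path does the saddle point stand? Bond orders are Wiberg bond orders in the IAO basis and charges are IAO charges, at B3LYP-D3(BJ)/def2-SVP. For the two bonds that form and break, the computed structure shows a C7-C9 bond order of 0.44 at the transition state and a C5-C3 bond order of 0.43. Along the rest of the chain it shows a C1-C5 bond order of 1.46 and a C3-C2 bond order of 1.41, then a C7-C1 bond order of 1.45 and a C2-C9 bond order of 1.41. C7-C9 stands at 45% of its change in bond order, and C5-C3 stands at 56% of its change in bond order. On average the two forming and breaking bonds stand at 51% of their change in bond order, with a synchronicity of 0.88 at the transition state. The path has a single stage. The blind forecast that the transition state would be central holds: the transition state is central. On the same geometries the more reliable ωB97M-V/def2-TZVP puts this step's barrier 7.1 kcal/mol higher than B3LYP-D3(BJ)/def2-TZVP does.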